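`FC(F)(F)[C:1]#[N+:6][O-:7].FC(F)(F)/[N:8]=[CH:9]/c1ccccc1`

A ring of five atoms, C1, N6, O7, C9 and N8, is where the bonds change in `FC(F)(F)[C:1]#[N+:6][O-:7].FC(F)(F)/[N:8]=[CH:9]/c1ccccc1>>FC(F)(F)[C:1]1=[N:6][O:7][C@H:9](c2ccccc2)[N:8]1C(F)(F)F`. As drawn, from left to right, this step is a 1,3-dipolar cycloaddition of a nitrile oxide to an imine. C1, N6 and O7 come from the one molecule, which carries a trifluoromethyl group on C1. N8 and C9 come from the other, where N8 bears a second trifluoromethyl group and C9 bears a phenyl ring and a hydrogen. Two bonds form, C1-N8 and O7-C9, and these close the ring. N8-C9 drops to a single bond, and C1-N6 is drawn as a double bond in the product.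

One saddle point lies between these structures. How high is it? Which kind of energy does the height refer to, and from which point on the path is it counted? What happens to the height when thermal terms enter? The bare electronic energy is the place to begin. Unless something else is named, an energy here is an electronic energy at ωB97M-V/def2-TZVP on geometries from B3LYP-D3(BJ)/def2-SVP in the gas phase, and a barrier is counted from the separated molecules. The calculation gives the step a barrier of 11.2 kcal/mol in electronic energy above the separated molecules at ωB97M-V/def2-TZVP//B3LYP-D3(BJ)/def2-SVP in the gas phase.

Zero-point energy is the vibrational energy that a molecule retains even in its lowest vibrational state. With this term included, the step has a barrier of 11.5 kcal/mol in electronic energy with zero-point energy above the separated molecules at ωB97M-V/def2-TZVP//B3LYP-D3(BJ)/def2-SVP in the gas phase. As a shift, going from electronic energy to electronic energy with zero-point energy at B3LYP-D3(BJ)/def2-SVP in the gas phase moves the barrier, counted from the separated molecules, by 0.3 kcal/mol, which counts as about the same. The enthalpy comes next, with a barrier of 11.1 kcal/mol in enthalpy above the separated molecules at ωB97M-V/def2-TZVP//B3LYP-D3(BJ)/def2-SVP in the gas phase. Free energy is the next kind, and here the step has a barrier of 25.7 kcal/mol in free energy (harmonic, 1 atm) above the separated molecules at ωB97M-V/def2-TZVP//B3LYP-D3(BJ)/def2-SVP in the gas phase. Expressed as a shift, going from electronic energy to free energy (harmonic, 1 atm) at B3LYP-D3(BJ)/def2-SVP in the gas phase raises the barrier, counted from the separated molecules, by 14.5 kcal/mol. The treatment of the low modes then leads to a barrier of 26.2 kcal/mol in free energy (low modes after Grimme, 1 atm) above the separated molecules at ωB97M-V/def2-TZVP//B3LYP-D3(BJ)/def2-SVP in the gas phase. The standard state is the remaining setting, and it leads to a barrier of 23.8 kcal/mol in free energy (harmonic, 1 M) above the separated molecules at ωB97M-V/def2-TZVP//B3LYP-D3(BJ)/def2-SVP in the gas phase and to a barrier of 24.3 kcal/mol in free energy (low modes after Grimme, 1 M) above the separated molecules at ωB97M-V/def2-TZVP//B3LYP-D3(BJ)/def2-SVP in the gas phase.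

These numbers begin at the separated molecules. The two partners also form a complex, the minimum at the reactant end of the path. Counted from that complex, the step has a barrier of 17.1 kcal/mol in electronic energy above the complex of the two partners at ωB97M-V/def2-TZVP//B3LYP-D3(BJ)/def2-SVP in the gas phase. The free-energy count from the same zero brings a barrier of 19.3 kcal/mol in free energy (harmonic, 1 atm) above the complex of the two partners at ωB97M-V/def2-TZVP//B3LYP-D3(BJ)/def2-SVP in the gas phase. How far apart do the two zeros lie? Counted from the complex of the two partners the barrier in electronic energy at B3LYP-D3(BJ)/def2-SVP in the gas phase is 8.7 kcal/mol higher than counted from the separated molecules. The depth of the complex is no sharp number here: in a double-zeta basis close partners borrow each other's basis functions, and that lowers both the complex and the transition state by a few kcal/mol against the separated molecules.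

Where does the step lead? The step shows a reaction energy of -34.6 kcal/mol in electronic energy between the minima at the two ends of the path at ωB97M-V/def2-TZVP//B3LYP-D3(BJ)/def2-SVP in the gas phase. The path has a reaction energy of -25.8 kcal/mol in electronic energy between the minima at the two ends of the path at B3LYP-D3(BJ)/def2-SVP in the gas phase.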